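`C[c:9]1[n:5][n:6][n:8](-c2ccc(-c3ccccc3F)cc2)[n:3]1`

The bonds to be made and broken at C9, N3, N5, N6 and N8 can be read from the labelled reaction `C[c:9]1[n:5][n:6][n:8](-c2ccc(-c3ccccc3F)cc2)[n:3]1>>C[C:9]#[N+:3][N-:8]c1ccc(-c2ccccc2F)cc1.[N:5]#[N:6]`. As drawn, from left to right, this step is a loss of dinitrogen from a 2,5-disubstituted tetrazole to a nitrile imine. The reactant `C[c:9]1[n:5][n:6][n:8](-c2ccc(-c3ccccc3F)cc2)[n:3]1` contains a five-membered ring of one carbon and four nitrogens, running C9, N5, N6, N8, N3 and back to C9. C9 carries a methyl group. N8 carries the aryl group, a benzene ring linked at its para position to a second benzene ring, and that second ring has a fluorine on the carbon ortho to the link between the two rings. N3, N5 and N6 bear no substituent. Two bonds break, C9-N5 and N8-N6, and they cut the ring into two fragments: N5 with N6, and the chain of C9, N3 and N8. As drawn, no connection forms between atoms that were apart in the reactant. C9-N3 and N6-N5 are both ring bonds there. The methyl group and the aryl group take part in none of the four bond changes. The fragment of N5 and N6 departs as dinitrogen, `[N:5]#[N:6]`, with N6-N5 as its triple bond. The other fragment is `C[C:9]#[N+:3][N-:8]c1ccc(-c2ccccc2F)cc1`, in which C9-N3 is drawn as a triple bond. There C9 bears the methyl group and N3, N3 carries a formal positive charge, and N8, bonded to N3 and to the aryl group, carries a formal negative charge. The geometries come from B3LYP-D3(BJ)/def2-SVP; the barriers, electronic energies in the gas phase, count from the minimum at the reactant end of the path. 45.3 kcal/mol at M06-2X/def2-TZVP, 46.7 kcal/mol at ωB97M-V/def2-TZVP: this step's barrier moves by +1.4 kcal/mol between the two. The class's own record, 40 steps computed alike: a median move of +1.3 kcal/mol, eight of ten from +0.4 kcal/mol to +1.5 kcal/mol: this step lies inside that span. The barrier at M06-2X/def2-TZVP with the class's median added came within 0.9 kcal/mol of the barrier at ωB97M-V/def2-TZVP in eight of ten or more of these steps: allow for as much on a next step of the class. This step's own sum, 46.6 kcal/mol, misses its barrier at ωB97M-V/def2-TZVP by 0.1 kcal/mol: within the allowance.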